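`C[C@:8]1([CH:5]=O)[CH:2]=[CH:6][CH:7]=[C:9]1c1ccc(Cl)cc1>>C[C:8]1=[C:9](c2ccc(Cl)cc2)[CH:7]=[CH:6][C@@H:2]1[CH:5]=O`

`C[C:9]1=[CH:7][CH:6]=[CH:2][C@:8]1(C)[CH:5]=O>>C[C:9]1=[C:8](C)[C@@H:2]([CH:5]=O)[CH:6]=[CH:7]1`

The pair shown is made of two reactions of a single class: from left to right as drawn, a [1,5]-sigmatropic shift of an acyl group around a cyclopentadiene ring each time.

The single change between the two structures lies on C9: the 4-chlorophenyl member carries a 4-chlorophenyl group there, the methyl member a methyl group. On the left-hand side of each reaction stands a five-membered carbon ring of C2, C6, C7, C9 and C8, with double bonds C2-C6 and C7-C9. C8 is the saturated ring atom of this side, and it bears a methyl group and a formyl group, whose carbon is C5. On the right-hand side stands a ring of the same five atoms in which C2 is the saturated atom, bearing the formyl group and a hydrogen atom. C5-C2 is a new bond, and C5-C8 is lost. In the ring, C2-C6 and C7-C9 drop to single bonds, while C8-C9 and C6-C7 rise to double bonds. The changed group stands on neither end of the new bond or of the lost one. On both sides of each reaction C9 is bonded to C8, so the group sits on a ring atom next to an end of C5-C8. C2, the ring end of C5-C2, lies two ring bonds from C9 through C8. C9 itself is an end of both C8-C9 and C7-C9.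

Right-hand side less left-hand side, taken between the reactant and the product, each at its lowest located minimum: that is either member's reaction energy; only the kind of energy changes; level and medium stay B3LYP-D3(BJ)/def2-SVP and the gas phase; two reaction energies within 1.0 kcal/mol of each other are too close to call; otherwise the more negative one is named as the lower; the same structures, optimised at B3LYP-D3(BJ)/def2-SVP, are used for both kinds of energy, and the harmonic frequencies come from that level; the zero-point-corrected energy of a molecule is its electronic energy together with what its harmonic vibrations hold at absolute zero. The 4-chlorophenyl member has a reaction energy of 1.2 kcal/mol in electronic energy, the methyl member one of -0.3 kcal/mol, so that the methyl member lies 1.5 kcal/mol lower. In the zero-point-corrected energy, 0.9 kcal/mol is computed as the reaction energy of the 4-chlorophenyl member, -0.6 kcal/mol as that of the methyl member; the methyl member's reaction energy is the lower of the two, by 1.5 kcal/mol. The difference, the methyl member's reaction energy less the 4-chlorophenyl member's, is what a formal exchange would cost or give: the methyl member's reaction forwards together with the 4-chlorophenyl member's backwards. As the kind of energy changes, the 4-chlorophenyl member's reaction energy shifts by -0.3 kcal/mol, the methyl member's by -0.3 kcal/mol; the difference is -1.5 kcal/mol both times: unchanged to the tenth. Within the class (126 counted pairs from 121 reactions), the median sizes are 0.2 kcal/mol for the shift of a reaction energy and 0.1 kcal/mol for the change of a difference; in eight pairs out of ten the change stays at 0.2 kcal/mol or less; of 60 pairs with a lower member in electronic energy, that member is still the lower in the zero-point-corrected energy in 56, the other one in none, and the call is too close in 4; this pair was itself counted. Given a further pair from this class, the difference in the zero-point-corrected energy can be put equal to the one in electronic energy, a rule that is off by 0.2 kcal/mol or less eight times out of ten; of the 60 ranked pairs the ranking survives in 56; single reaction energies are shifted at least twice as much, 0.2 kcal/mol against 0.1 kcal/mol in the median; agreement between the two settings is counted; the accuracy of the harmonic treatment is a separate matter. The rule holds exactly here: the difference is the same to the tenth at both settings; in electronic energy as in the zero-point-corrected energy, the lower reaction energy belongs to the methyl member.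

How often such an estimate holds was counted on some computed cases of the class; for further cases it may hold less often.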